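The forecaster reasoned from `CC(C)[O-:6].CC(C)[S@+:5](C)[CH3:1]>>CC(C)[O:6][CH3:1].CC(C)[S:5]C` that two ions of opposite charge would attract each other on the way in. As drawn, from left to right, this step is a bimolecular nucleophilic substitution at an onium salt by an anion. Partner A is `CC(C)[O-:6]`, which bears O6, and partner B is `CC(C)[S+:5](C)[CH3:1]`, which bears C1 and S5. The negative charge of partner A sits on O6, and the positive charge of partner B sits on S5. Sulfur S5 bears two methyl groups and an isopropyl group, and C1 is one of those methyl carbons. O6-C1 forms and C1-S5 breaks, which leaves a neutral ether and a neutral sulfide on the right of the arrow.

The forecaster reasoned that the attraction between the ions would offset part of the intrinsic cost of the substitution. It judged partner A a hard and strongly basic nucleophile, and it judged the sulfur of partner B a good leaving group. Departure of the sulfide should relieve the positive charge on sulfur. Both features should favour an easy passage. The forecaster guessed a single figure for the barrier from these considerations. The geometry was thought to rest on the same balance. The forecaster expected the methyl group to pass between oxygen and sulfur with C1-S5 stretched from its normal length and O6-C1 still open beyond its final length. The forecaster argued that the two bonds should show similar relative elongation, and it guessed one distance for each at the saddle point. It concluded that the strong nucleophile and the good leaving group would balance each other, and it concluded that the transition state would be central.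

What the calculation finds can now be taken in order, beginning with the energies. Energies are given in electronic energy at ωB97M-V/def2-TZVP//B3LYP-D3(BJ)/ma-def2-SVP (with p functions on hydrogen) in a conductor-like polarizable continuum model of acetonitrile and a barrier is counted from the separated molecules, unless something else is named; the geometries were optimised in that medium too. The path has a single stage. The step as a whole carries a -43.8 kcal/mol reaction energy at ωB97M-V/def2-TZVP//B3LYP-D3(BJ)/ma-def2-SVP (with p functions on hydrogen) in a conductor-like polarizable continuum model of acetonitrile, in electronic energy, between the separate, relaxed molecules of the two sides. How high is the climb between the two sides? With the saddle point and the minima on both sides kept as optimised at B3LYP-D3(BJ)/ma-def2-SVP (with p functions on hydrogen), the barrier in electronic energy above the separated molecules in a conductor-like polarizable continuum model of acetonitrile comes to 6.9 kcal/mol at B3LYP-D3(BJ)/ma-def2-SVP (with p functions on hydrogen), 9.3 kcal/mol at M06-2X/def2-TZVP, 7.4 kcal/mol at PBE0-D3(BJ)/def2-TZVP, 9.6 kcal/mol at ωB97X-D/def2-TZVP and 9.1 kcal/mol at ωB97M-V/def2-TZVP. The blind forecast of 12.0 kcal/mol for the barrier in electronic energy above the separated molecules at ωB97M-V/def2-TZVP//B3LYP-D3(BJ)/ma-def2-SVP (with p functions on hydrogen) in a conductor-like polarizable continuum model of acetonitrile turned out 2.9 kcal/mol too high.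

The distances are the next matter. Partner B has C1-S5 measuring 1.81 Å at the reactant end of the path, and the path goes on to C1-S5 measuring 2.17 Å at the transition state. The forecast of 2.30 Å for C1-S5 turned out 0.13 Å too long, which counts as a hit. The oxygen side ends with O6-C1 measuring 1.42 Å at the product end of the path, and the path comes there from O6-C1 measuring 2.17 Å at the transition state. As for this forming distance, the forecast of 2.00 Å for O6-C1 turned out 0.17 Å too short.

How the charge is shared out along the way is a further question. The bond orders are of Wiberg's kind, in the IAO basis and the charges are IAO charges, at B3LYP-D3(BJ)/ma-def2-SVP (with p functions on hydrogen). Partner A has given up 0.27 e of charge at the transition state, and partner B has taken up 0.27 e of charge at the transition state. Atom by atom, the calculation has O6 with a charge of -0.91 e at the reactant end of the path and then O6 with a charge of -0.82 e at the transition state. The methyl carbon shows C1 with a charge of -0.50 e at the reactant end of the path and then C1 with a charge of -0.30 e at the transition state. The sulfur atom carries S5 with a charge of 0.68 e at the reactant end of the path and then S5 with a charge of 0.39 e at the transition state.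

Bond orders give a further measure, with an O6-C1 bond order of 0.31 beside a C1-S5 bond order of 0.60. Measured against the two ends of the path, O6-C1 has covered 29% of the way to its product bond order, and C1-S5 has covered 39% of the way to its product bond order. On average the two forming and breaking bonds stand at 34% of their change in bond order, and the calculation assigns a synchronicity of 0.85 at the transition state. On the position of the transition state along the path, the blind forecast that the transition state would be central does not hold: the transition state is early.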